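`CC[C:6](C)=[N+:2]=[N-:4].CCO[C:1]#[CH:3]>>CCO[C:1]1=[CH:3][C@@:6](C)(CC)[N:2]=[N:4]1`

`CC[C:6](C)=[N+:2]=[N-:4].C[C:1]#[CH:3]>>CC[C@@:6]1(C)[N:2]=[N:4][C:1](C)=[CH:3]1`

Each of the two reactions drawn here, read from left to right, is a 1,3-dipolar cycloaddition of a diazo compound to an alkyne.

The single change between the two structures stands on C1 of the alkyne: the ethoxy member carries an ethoxy group there, joined through its oxygen, and the methyl member carries a methyl group. The diazo compound is the same molecule in both reactions, a chain of C6, N2 and N4 with a formal positive charge on N2 and a formal negative charge on N4; C6 bears one methyl group and one ethyl group. In each alkyne a triple bond joins C1 to C3, and C3 carries a hydrogen. Both reactions as drawn form two bonds, C6-C3 and N4-C1, and the drawings show no bond breaking. C6-N2 drops to a single bond, and C3-C1 drops to a double bond. The varied group therefore sits directly on a reacting atom, C1, which gains a bond to N4. Each product is a five-membered ring of three carbons and two nitrogens, closed through C1, C3, C6, N2 and N4. In this ring C1 is double-bonded to C3 and N2 is double-bonded to N4, while C6 keeps its methyl and ethyl groups.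

For either member a barrier is the height above the separated molecules; the kind of energy and the level stay the same throughout: electronic energy, at B3LYP-D3(BJ)/def2-SVP; each structure is the one optimised in the gas phase, and the solvent model is laid on it by a single point; two barriers that lie 1.0 kcal/mol or less apart count as too close to call.

The ethoxy member's barrier stands at 8.4 kcal/mol and the methyl member's at 10.3 kcal/mol in the gas phase: the ethoxy member has the lower one, by 1.9 kcal/mol.

The ethoxy member comes to a barrier of 10.0 kcal/mol in a conductor-like polarizable continuum model of acetonitrile, the methyl member to one of 11.8 kcal/mol; between the two lies a gap of 1.8 kcal/mol, the ethoxy member being the lower.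

The change from the gas phase to the conductor-like model of acetonitrile moves the ethoxy member's barrier by +1.6 kcal/mol and the methyl member's by +1.5 kcal/mol; taken as the methyl member's barrier less the ethoxy member's, the gap is +1.9 kcal/mol in the gas phase and +1.8 kcal/mol in the conductor-like model of acetonitrile, a move of 0.1 kcal/mol.

For the 326 pairs counted in this class, which 312 reactions make up, a gap moves by 0.6 kcal/mol in the median where a barrier moves by 1.5 kcal/mol (sizes alone), and by 1.4 kcal/mol or less in eight pairs of ten; counted over the 225 pairs whose gap is called in the gas phase: the same order in the conductor-like model of acetonitrile in 203, the other order in 1, too close to call in 21; this pair is one of those counted.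

As for a further pair of this class, the gap in the gas phase carries over to the conductor-like model of acetonitrile as it is, within 1.4 kcal/mol in eight cases of ten; a barrier by itself moves by 1.5 kcal/mol in the median, at least twice as far as a gap (0.6 kcal/mol); these numbers leave aside how near the continuum model comes to the truth.

Here the gap moves by 0.1 kcal/mol and so lies within the 1.4 kcal/mol that eight of ten keep; and the order stands: the lower barrier is the ethoxy member's in the gas phase and in the conductor-like model of acetonitrile.

How often such an estimate holds was counted on some computed cases of the class; for further cases it may hold less often.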